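Study note on one step. What the forecaster could see: the two structures, the bonds that change, the level, the medium and what was being asked. What it could not see: any number from the calculation. So I start where it started, with the drawing.

The step as drawn: `C[C:4](/[CH:9]=[N:5]/c1ccc(C2OCCO2)cc1)=[N+:8]=[N-:1]>>C[c:4]1[cH:9][n:5](-c2ccc(C3OCCO3)cc2)[n:1][n:8]1`.

The step drawn here, read from left to right, is a ring closure of an alpha-diazoimine to a 1,2,3-triazole.

Reading the left side: a methyl group and a diazo unit share C4, with N8 as the central nitrogen of that unit and N1 as its end. C4 is also joined to C9, C9 is doubly bonded to N5, and N5 carries an aryl ring with a cyclic acetal in the para position. Walking along the chain from the diazo end gives N1, N8, C4, C9, N5, and the two ends of that walk are the atoms that meet. The right side is drawn with a five-membered ring of three nitrogens and two carbons, and the methyl group and the aryl ring are both still there. N5-N1 is the one new bond, and nothing is marked as breaking. The other bonds that change join the same atoms on both sides: with the triazole in its Kekulé form they are C9-C4, N5-C9 and C4-N8, while N8-N1 stays double and changes only in its computed bond order. The aryl ring and the acetal ring are untouched: none of their bonds is among those that change.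

The forecaster reasoned that N1 would attack N5 and that the closure would run as a pericyclic-like electrocyclization of a conjugated chain. The forecaster thought the imine would conjugate with the diazo group and steady the reactant somewhat. The forecaster assumed that the aryl ring would delocalize the lone pair of N5 a little and raise the barrier slightly. The forecaster expected the cost of the climb to lie in bending the diazo unit and in losing some conjugation from the reactant. The forecaster reasoned that the pull toward the triazole would be very strong. The forecaster concluded that the transition state should come on the reactant side, with the new sigma bond still long and the ring not yet finished. The forecaster guessed a figure for the barrier and a figure for N5-N1; it concluded that the transition state would be early.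

Now the calculation, one item at a time, each guess beside its number. The convention for the energies comes first: barriers are counted from the minimum at the reactant end of the path; unless something else is named they are given in electronic energy, in the gas phase, at B3LYP-D3(BJ)/def2-TZVP//B3LYP-D3(BJ)/def2-SVP.

How high is the climb? Keeping the structures of the saddle point and of the minima on both sides as B3LYP-D3(BJ)/def2-SVP gave them, the barrier in electronic energy above the minimum at the reactant end of the path in the gas phase is 6.6 kcal/mol at B3LYP-D3(BJ)/def2-SVP, 9.7 kcal/mol at M06-2X/6-31G(d), 8.9 kcal/mol at ωB97M-V/def2-TZVP, 9.0 kcal/mol at ωB97X-D/6-311+G(d,p) and 8.0 kcal/mol at B3LYP-D3(BJ)/def2-TZVP. The blind forecast of 14.0 kcal/mol for the barrier in electronic energy above the minimum at the reactant end of the path at B3LYP-D3(BJ)/def2-TZVP//B3LYP-D3(BJ)/def2-SVP in the gas phase came out 6.0 kcal/mol too high.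

Across the whole step, the calculation gives a reaction energy of -18.9 kcal/mol in electronic energy between the minima at the two ends of the path at B3LYP-D3(BJ)/def2-TZVP//B3LYP-D3(BJ)/def2-SVP in the gas phase.

Does a surrounding medium move the climb? Going from the gas phase to a conductor-like polarizable continuum model of acetonitrile at B3LYP-D3(BJ)/def2-SVP, in electronic energy, moves the barrier, counted from the minimum at the reactant end of the path, by 0.7 kcal/mol, which counts as about the same. Going from the gas phase to the SMD (solvation model based on density) continuum model of acetonitrile at B3LYP-D3(BJ)/def2-SVP, in electronic energy, moves the barrier, counted from the minimum at the reactant end of the path, by 0.2 kcal/mol, which counts as about the same. The same question for the second solvent gets two more answers. Going from the gas phase to a conductor-like polarizable continuum model of toluene at B3LYP-D3(BJ)/def2-SVP, in electronic energy, moves the barrier, counted from the minimum at the reactant end of the path, by 0.4 kcal/mol, which counts as about the same. Going from the gas phase to the SMD (solvation model based on density) continuum model of toluene at B3LYP-D3(BJ)/def2-SVP, in electronic energy, moves the barrier, counted from the minimum at the reactant end of the path, by 0.2 kcal/mol, which counts as about the same.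

Now the geometry of the new bond. The optimised structure has an N5-N1 distance of 2.30 Å at the transition state. The forecast of 2.05 Å for N5-N1 came out 0.25 Å too short. The finished triazole ring has an N5-N1 distance of 1.35 Å at the product end of the path.

One more convention for these notes: by bond order is meant the Wiberg bond order in the IAO basis, by charge the IAO charge, at B3LYP-D3(BJ)/def2-SVP.

Starting with the two ends of the new bond, the calculation has a charge of -0.30 e on N5 at the reactant end of the path and a charge of -0.27 e on N5 at the transition state. The end of the diazo unit carries a charge of -0.08 e on N1 at the reactant end of the path and a charge of -0.04 e on N1 at the transition state.

Then the bonds themselves. The new bond stands at a bond order of 0.29 for N5-N1, and N5-N1 has made 19% of its change in bond order. Three of the bonds that keep their atoms show a bond order of 1.23 for C9-C4, a bond order of 1.64 for N5-C9 and a bond order of 2.23 for N8-N1.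

The blind forecast that the transition state would be early holds: this is an early transition state. On the same geometries the more reliable ωB97M-V/def2-TZVP gives this step a reaction energy of -26.1 kcal/mol.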